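`[BH3-:9][NH3+:3].COc1ccc(/[N:6]=[CH:7]/C)cc1>>[BH2:9][NH2:3].COc1ccc([NH:6][CH2:7]C)cc1`

`[BH3-:9][NH3+:3].C/[CH:7]=[N:6]/c1ccc(OC(F)(F)F)cc1>>[BH2:9][NH2:3].C[CH2:7][NH:6]c1ccc(OC(F)(F)F)cc1`

Taken from left to right as drawn, the one reaction is a transfer of two hydrogens from an amine borane to an imine and so is the other.

One group is all that differs between the two drawings: the methoxy member has a methoxy group on the aromatic ring of its imine, and the trifluoromethoxy member has a trifluoromethoxy group in that position. On the left-hand side of each reaction stand the amine borane, with B9 bonded to N3, a formal minus charge on B9 and a formal plus charge on N3, and the imine, with N6 double-bonded to C7, the ring on N6 and a methyl group on C7. On the right-hand side stand two neutral molecules: the boron-nitrogen compound, with two hydrogens on B9 and two on N3, and a secondary amine, whose N6 carries the ring and an ethyl group that contains C7. The right-hand side has two bonds that the left-hand side lacks, H3-N6 and H9-C7. Two bonds of the left-hand side are gone, H3-N3 and B9-H9. C7-N6 drops to a single bond. The changed group stands on the ring carbon para to the one bonded to N6, on both sides of each reaction. Its oxygen is bonded to a ring atom three ring bonds away from the carbon that carries N6.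

Reaction energies are ranked with their signs, the more negative being the lower, and not ranked at 1.0 kcal/mol or less apart; the reaction energies compared come from the single level B3LYP-D3(BJ)/def2-SVP, for the gas phase; the same structures, optimised at B3LYP-D3(BJ)/def2-SVP, are used for both kinds of energy, and the harmonic frequencies come from that level; a reaction energy is, for both members, the difference between the separate, relaxed molecules of the two sides, left-hand side subtracted from right-hand side; in the free energies the temperature is 298.15 K and each molecule is an ideal gas at 1 atm.

In electronic energy, -28.7 kcal/mol is computed as the reaction energy of the methoxy member, -30.9 kcal/mol as that of the trifluoromethoxy member; the two differ by 2.2 kcal/mol, with the trifluoromethoxy member the lower.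

In free energy the methoxy member shows a reaction energy of -26.8 kcal/mol, the trifluoromethoxy member one of -28.8 kcal/mol, so that the trifluoromethoxy member lies 2.0 kcal/mol lower.

On paper, the trifluoromethoxy member's reaction forwards and the methoxy member's backwards add up to an exchange, whose energy is the trifluoromethoxy member's reaction energy less the methoxy member's.

On going from electronic energy to free energy the reaction energy of the methoxy member shifts by +1.9 kcal/mol, the one of the trifluoromethoxy member by +2.1 kcal/mol; the difference was -2.2 kcal/mol and becomes -2.0 kcal/mol: a change of 0.2 kcal/mol.

Within the class (151 counted pairs from 125 reactions), the median shift of a reaction energy is 2.0 kcal/mol in size, the median change of a difference 0.4 kcal/mol; eight in ten differences change by 0.8 kcal/mol or less; a lower member can be named in electronic energy in 95 pairs: in free energy the same member is lower in 83, the other in none, and the call is too close in 12; this pair was itself counted.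

For one more pair from the class, the difference in free energy can be put equal to the one in electronic energy, a rule that is off by 0.8 kcal/mol or less eight times out of ten; the lower member stays the lower in 83 of 95 pairs that can be ranked; for a single reaction energy the median shift is 2.0 kcal/mol, two times the difference's 0.4 kcal/mol or more; the 0.8 kcal/mol reflects how the differences scatter, not how accurate the harmonic treatment is.

This pair: a change of 0.2 kcal/mol in the difference, within the 0.8 kcal/mol that covers eight pairs in ten; and the trifluoromethoxy member keeps the lower reaction energy from electronic energy to free energy.

How often such an estimate holds was counted on some computed cases of the class; for further cases it may hold less often.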